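In the diene `C=CC(=C)Br`, written with labels as `Br[C:3]([CH:9]=[CH2:8])=[CH2:6]`, the bromine sits on C3, an inner carbon of the four-carbon chain. C3 carries the methylene end C6 on one side and is joined to C9 on the other, and C9 in turn carries the second methylene end, C8. The partner is `[CH2:5]=[O:1]`, a carbonyl group whose carbon C5 bears only hydrogens and whose oxygen is O1. The product `Br[C:3]1=[CH:9][CH2:8][CH2:5][O:1][CH2:6]1` is a six-membered ring with one oxygen in it. To reach it, C8-C5 forms and C6-O1 forms, so the oxygen ends up on the methylene carbon next to the brominated C3, and the carbonyl carbon on the methylene carbon remote from it. Within the chain, C8-C9 drops to a single bond, C3-C6 drops to a single bond, and C9-C3 rises to a double bond that still bears the bromine. C5-O1 drops to a single bond as well.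

The drawn structures say which bonds change; they give no energy. How high is the saddle point of this step above the two free molecules, and how does that number depend on the level at which the energy is evaluated? A convention is needed before any value can be quoted: the level is B3LYP-D3(BJ)/def2-SVP in the gas phase and the energies are given in electronic energy, unless something else is named; a barrier is counted from the separated molecules. All stationary points of the step were optimised at that level, and the other levels enter as single points on those structures.

For this step, the barrier in electronic energy above the separated molecules in the gas phase, always with the saddle point and the minima on both sides as optimised at B3LYP-D3(BJ)/def2-SVP, comes to 18.4 kcal/mol at B3LYP-D3(BJ)/def2-SVP, 23.4 kcal/mol at B3LYP/def2-SVP and 16.3 kcal/mol at PBE0-D3(BJ)/def2-SVP.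

What does the step release? The level of the geometries yields a -32.8 kcal/mol reaction energy in electronic energy between the separate, relaxed molecules of the two sides at B3LYP-D3(BJ)/def2-SVP in the gas phase. With the dispersion term left out, the calculation has a -28.9 kcal/mol reaction energy in electronic energy between the separate, relaxed molecules of the two sides at B3LYP/def2-SVP//B3LYP-D3(BJ)/def2-SVP in the gas phase. The third level returns a -41.7 kcal/mol reaction energy in electronic energy between the separate, relaxed molecules of the two sides at PBE0-D3(BJ)/def2-SVP//B3LYP-D3(BJ)/def2-SVP in the gas phase.

The shifts of the barrier can then be stated one by one, for this saddle point only. As for the dispersion term, at B3LYP-D3(BJ)/def2-SVP, in electronic energy, the D3(BJ) dispersion term lowers the barrier, counted from the separated molecules, by 5.0 kcal/mol. As for the third level, set against B3LYP-D3(BJ)/def2-SVP, PBE0-D3(BJ)/def2-SVP//B3LYP-D3(BJ)/def2-SVP lowers the barrier, counted from the separated molecules, by 2.1 kcal/mol, both in electronic energy in the gas phase.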